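Question: how high is the barrier, and what does the transition state look like, when the two molecules in `C[C:1](O)=[O:2].N[N:4]=[C:6]=O>>C[C:1]1(O)[O:2][C:6](=O)[N:4]1N` close a four-membered ring?

The forecaster could see the drawn structures, the list of bonds that change, the method and the medium. It could see no energy, no distance and no bond order from the calculation. The structures say this much: partner A is `C[C:1](=[O:2])O`, which bears C1 and O2, and partner B is `N[N:4]=[C:6]=O`, which bears N4 and C6. Two new bonds are needed. C1-N4 forms, and O2-C6 forms. The ring that closes holds four atoms, namely C1, O2, C6 and N4. The product `C[C:1]1(O)[O:2][C:6](=O)[N:4]1N` keeps the hydroxyl group and the methyl group on C1 and the amino group on N4.

The forecaster reasoned that C6 should be strongly electrophilic, because it thought of this carbon as flanked by two heteroatoms. It reasoned that O2 would be the nucleophilic end of the acid. On the other contact, the forecaster argued that the amino group would push electron density onto N4. It thought that the hydroxyl group would donate into the carbonyl group and that C1 would therefore be a sluggish electrophile. The oxygen-to-carbon contact was expected to be close to a stretched single bond at the saddle point, and the carbon-to-nitrogen contact was expected to stay long.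

For the energy, the forecaster reasoned that closing a small ring from two unstrained pi systems would be costly. It expected poor ring angles, and it expected that the cumulene would have to bend. The forecaster judged that the product would lie close to or above the reactants in energy, and it expected a high barrier for that reason. From such a reaction energy and a four-centre geometry the forecaster concluded that the transition state should be central.

Now the calculation, geometry to begin with. The saddle point shows C1-N4 at 2.23 Å and O2-C6 at 1.70 Å at the transition state. At the far end of the path the calculation gives a C1-N4 distance of 1.48 Å at the product end of the path and an O2-C6 distance of 1.38 Å. A convention is needed for what comes next: charges are IAO charges and bond orders are Wiberg bond orders in the IAO basis, at B3LYP-D3(BJ)/def2-SVP. The calculation finds that C1-N4 has made 19% of its change in bond order at the transition state, and that O2-C6 has made 49% of its change in bond order. Across both bonds, on average the two forming bonds stand at 34% of their change in bond order. As for the course of the path, along the path the bonds change in one stage.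

The energies need their convention too: energies are given in electronic energy at ωB97M-V/def2-TZVP//B3LYP-D3(BJ)/def2-SVP in the gas phase, unless something else is named, and a barrier is counted from the complex of the two partners. The calculation gives a barrier of 27.1 kcal/mol in electronic energy above the complex of the two partners at ωB97M-V/def2-TZVP//B3LYP-D3(BJ)/def2-SVP in the gas phase. For the whole step it gives a reaction energy of -6.4 kcal/mol in electronic energy between the minima at the two ends of the path at ωB97M-V/def2-TZVP//B3LYP-D3(BJ)/def2-SVP in the gas phase. At this level and between these minima, the product lies lower than the forecaster's guess of close to or above the reactants. The bending of the cumulene can be looked at through the cost of deforming each molecule, where the calculation finds that the electronic distortion energy of partner B at B3LYP-D3(BJ)/def2-SVP in the gas phase, 33.6 kcal/mol, is larger than that of partner A, 6.5 kcal/mol.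

The verdicts come item by item. On the energy: the blind forecast of 35.0 kcal/mol for the barrier in electronic energy above the complex of the two partners at ωB97M-V/def2-TZVP//B3LYP-D3(BJ)/def2-SVP in the gas phase came out 7.9 kcal/mol too high. On the place of the saddle point along the path: the blind forecast that the transition state would be central does not hold: the saddle point is early. On the carbon-to-nitrogen contact: the blind forecast of 2.05 Å for C1-N4 at the transition state came out 0.18 Å too short. On the oxygen-to-carbon contact: the forecast of 1.65 Å for O2-C6 came out 0.05 Å too short, which counts as a hit.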